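The bonds to be made and broken, named by their atom labels, are what I look for in `C=CC[N+:9](=[CH2:8])[O-:1].O=C(C(F)(F)F)[CH:6]=[CH2:2]>>C=CC[N:9]1[CH2:8][C@@H:6](C(=O)C(F)(F)F)[CH2:2][O:1]1`. The step drawn here, read from left to right, is a 1,3-dipolar cycloaddition of a nitrone to an alkene.

Two new bonds have to be made: C8-C6 and O1-C2. Nothing is broken outright. C8-N9 drops to a single bond, and C6-C2 drops to a single bond.

The first molecule, `C=CC[N+:9](=[CH2:8])[O-:1]`, is the nitrone. Its nitrogen, N9, carries the formal positive charge and three groups: a double bond to the methylene carbon C8, the oxygen O1 with its formal negative charge, and an allyl group. The double bond of that allyl group lies outside the reacting atoms and stands unchanged in the product.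

The second molecule, `[CH2:2]=[CH:6]C(=O)C(F)(F)F`, is the alkene, a vinyl ketone whose carbonyl carbon also bears a trifluoromethyl group. Its double bond joins C6, which bears the ketone carbonyl and one hydrogen, to C2, a terminal methylene carbon.

The pairing as drawn puts C8 of the nitrone on the carbon that holds the ketone, and O1 on the terminal carbon.

The product, `C=CC[N:9]1[CH2:8][C@@H:6](C(=O)C(F)(F)F)[CH2:2][O:1]1`, is neutral, and what is new in it is a five-membered ring made of N9, C8, C6, C2 and O1. N9 now bears the allyl group as a ring nitrogen with no formal charge, and C6 is a stereocentre carrying the trifluoroacetyl group.

At the saddle point the reacting atoms form a ring of five atoms, and the arrangement there is exo, with the ketone carbonyl s-cis to the reacting C6-C2 double bond.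

Barriers from the complex of the two partners, in electronic energy, in the gas phase, on geometries optimised at B3LYP-D3(BJ)/def2-SVP. The two molecules first bind to a complex that lies 9.5 kcal/mol below them at B3LYP-D3(BJ)/def2-SVP; the saddle point lies above that complex and 2.2 kcal/mol below the separated molecules: hence the barriers here count from the complex. The depth of the complex is no sharp number here: in a double-zeta basis close partners borrow each other's basis functions, and that lowers both the complex and the transition state by a few kcal/mol against the separated molecules. From B3LYP-D3(BJ)/def2-SVP to ωB97M-V/def2-TZVP this step's barrier goes from 7.3 kcal/mol to 8.4 kcal/mol: by +1.1 kcal/mol. The 386 steps of its class computed alike show +2.8 kcal/mol in the median for that change, eight of ten between +1.4 kcal/mol and +4.1 kcal/mol: this step lies under the lower end of that span. A next step of this class computed alike: its barrier at B3LYP-D3(BJ)/def2-SVP plus the class's median, give or take 1.4 kcal/mol, is what to expect at ωB97M-V/def2-TZVP: it held in eight of ten or more of these steps. For this step the sum is 10.1 kcal/mol and the barrier at ωB97M-V/def2-TZVP 8.4 kcal/mol: 1.7 kcal/mol apart, outside the allowance; with nothing added the two barriers lie 1.1 kcal/mol apart; this step is itself among the 386 steps counted.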